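Student: How far does the barrier of this ring-expanding shift move when the level of theory is changed?

Start with what the drawing of `O=[C:2]1CC=N[CH:5]1[C-:4]=[NH2+:9]` tells you. The ring has five members. C2 is the carbon of the ring ketone, and it is bonded to C5. C5 carries one hydrogen, has the ring nitrogen of the imine as its other ring neighbour, and bears a side chain outside the ring. That side chain is C4, drawn with a negative formal charge and no hydrogen, doubly bonded to N9, an amino nitrogen drawn with a positive formal charge.

Now compare with the product `O=[C:2]1CC=N[CH:5]=[C:4]1[NH2:9]`. C2-C4 forms and C2-C5 breaks, so the ketone carbon migrates from C5 to its neighbour C4, and C4 is taken into the ring, which then has six members. As drawn, C4-N9 drops to a single bond and C4-C5 rises to a double bond; the formal charges are gone. At the saddle point the reacting atoms C2, C4 and C5 form a ring of three atoms.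

The saddle point and the minima on both sides of it were optimised at B3LYP-D3(BJ)/def2-SVP; each of the other levels is a single point on those geometries. What is open, then: how high is the barrier at the geometry's own level, what does each other level give for it, and which way does each one shift it?

One convention comes ahead of the energies: unless something else is named, an energy here is an electronic energy at B3LYP-D3(BJ)/def2-SVP in the gas phase, and a barrier is counted from the minimum at the reactant end of the path.

For the migration of C2, with the saddle point and the minima on both sides kept as optimised at B3LYP-D3(BJ)/def2-SVP, the barrier in electronic energy above the minimum at the reactant end of the path in the gas phase comes to 15.0 kcal/mol at B3LYP-D3(BJ)/def2-SVP, 14.6 kcal/mol at B3LYP/def2-SVP, 16.0 kcal/mol at M06-2X/def2-TZVP and 17.7 kcal/mol at ωB97M-V/def2-TZVP.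

The reaction energies have a paragraph to themselves. The geometry's own level yields a reaction energy of -47.6 kcal/mol in electronic energy between the minima at the two ends of the path at B3LYP-D3(BJ)/def2-SVP in the gas phase. Next comes a reaction energy of -47.4 kcal/mol in electronic energy between the minima at the two ends of the path at B3LYP/def2-SVP//B3LYP-D3(BJ)/def2-SVP in the gas phase. Then there is a reaction energy of -43.5 kcal/mol in electronic energy between the minima at the two ends of the path at M06-2X/def2-TZVP//B3LYP-D3(BJ)/def2-SVP in the gas phase. The fourth level returns a reaction energy of -40.1 kcal/mol in electronic energy between the minima at the two ends of the path at ωB97M-V/def2-TZVP//B3LYP-D3(BJ)/def2-SVP in the gas phase.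

Now the shifts of the barrier, in the same order of levels. In electronic energy in the gas phase, the change from B3LYP-D3(BJ)/def2-SVP to B3LYP/def2-SVP//B3LYP-D3(BJ)/def2-SVP moves the barrier, counted from the minimum at the reactant end of the path, by 0.4 kcal/mol, which counts as about the same. In electronic energy in the gas phase, the change from B3LYP-D3(BJ)/def2-SVP to M06-2X/def2-TZVP//B3LYP-D3(BJ)/def2-SVP moves the barrier, counted from the minimum at the reactant end of the path, by 0.9 kcal/mol, which counts as about the same. In electronic energy in the gas phase, the change from B3LYP-D3(BJ)/def2-SVP to ωB97M-V/def2-TZVP//B3LYP-D3(BJ)/def2-SVP raises the barrier, counted from the minimum at the reactant end of the path, by 2.6 kcal/mol.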